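`COC(=O)c1ccc([C:7]2=[CH:6][C@@H:9]3O[C@H:2]2[CH:3]=[CH:8]3)cc1`

Exam question: what does exchanging the group on C7 do to the barrier and the transition state for the loss of furan from the bridged ether `COC(=O)c1ccc(C2=C[C@H]3C=C[C@@H]2O3)cc1` and from its fluoro partner `FC1=C[C@@H]2C=C[C@H]1O2`?

The labelled reaction is `COC(=O)c1ccc([C:7]2=[CH:6][C@@H:9]3O[C@H:2]2[CH:3]=[CH:8]3)cc1>>COC(=O)c1ccc([C:7]#[CH:6])cc1.o1[cH:9][cH:8][cH:3][cH:2]1`. In the 4-(methoxycarbonyl)phenyl member the group on C7 is that aryl ring, and in the fluoro member it is a fluorine atom; everything else in the two molecules is the same. C7 carries a double bond to C6, and C6 bears a hydrogen. An oxygen bridges C2 and C9. As drawn, C2-C7 and C9-C6 break, C7 and C6 end up joined by a triple bond, and the ring atoms C2, C3, C8 and C9 leave with the oxygen as furan. The changed group sits directly on an atom that loses a bond.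

From the structures one would expect the group on C7 to be felt in the barrier, with the triple bond expected to be partly developed at the transition state. The forecaster reasoned that the aryl ring would take up the growing pi density and pass it on into the ester group. The forecaster argued that fluorine would be poorly placed on an alkyne carbon, and that this penalty would build up as C7 took on alkyne character. The forecaster concluded that the 4-(methoxycarbonyl)phenyl member would have the lower barrier, and it guessed a size for the gap between the two members.

Unless something else is named, an energy here is an electronic energy at ωB97M-V/def2-TZVP on geometries from B3LYP-D3(BJ)/def2-SVP in the gas phase, and a barrier is counted from the reactant at its lowest located minimum. The blind forecast that the 4-(methoxycarbonyl)phenyl member would have the lower barrier holds: the barrier in electronic energy above the reactant at its lowest located minimum at ωB97M-V/def2-TZVP//B3LYP-D3(BJ)/def2-SVP in the gas phase for the fluoro member, 50.0 kcal/mol, is higher than that for the 4-(methoxycarbonyl)phenyl member, 41.9 kcal/mol. On the size of the gap, the blind forecast of 5.0 kcal/mol for the gap by which the 4-(methoxycarbonyl)phenyl member would lie below the other, both barriers taken in electronic energy above the reactant at its lowest located minimum at ωB97M-V/def2-TZVP//B3LYP-D3(BJ)/def2-SVP in the gas phase, came out 3.1 kcal/mol too small. In the calculation, the barrier in electronic energy above the reactant at its lowest located minimum at ωB97M-V/def2-TZVP//B3LYP-D3(BJ)/def2-SVP in the gas phase of the 4-(methoxycarbonyl)phenyl member lies 8.1 kcal/mol below that of the fluoro member.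

Now the transition states of the two members. Charges are IAO charges and bond orders are Wiberg bond orders in the IAO basis, at B3LYP-D3(BJ)/def2-SVP. The group stands on C7. The bond to ask about at that atom is C2-C7, and C2-C7 at the transition state of the 4-(methoxycarbonyl)phenyl member, 2.44 Å, is longer than that bond at the transition state of the fluoro member, 2.00 Å. The remaining bond is C9-C6, and C9-C6 at the transition state of the fluoro member, 2.42 Å, is longer than that bond at the transition state of the 4-(methoxycarbonyl)phenyl member, 1.90 Å. How evenly the two bonds change is a matter for each member alone: at the transition state of the fluoro member, C2-C7 is less advanced than C9-C6, while C2-C7 is further along than C9-C6 at the transition state of the 4-(methoxycarbonyl)phenyl member. On the place of each saddle point along the path, the transition state of the fluoro member is late, and the transition state of the 4-(methoxycarbonyl)phenyl member is central.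

C7 and C6 carry charges that differ between the members: the charge on C7 at the transition state of the fluoro member, 0.21 e, is more positive than that at the transition state of the 4-(methoxycarbonyl)phenyl member, -0.05 e, and the charge on C6 at the transition state of the fluoro member, -0.33 e, is more negative than that at the transition state of the 4-(methoxycarbonyl)phenyl member, -0.20 e. The two members are about the same in the charge on C9 and the charge on C2, all at the transition state. The step ends in furan and the alkyne, and the reaction energy in electronic energy between the separate, relaxed molecules of the two sides at ωB97M-V/def2-TZVP//B3LYP-D3(BJ)/def2-SVP in the gas phase for the 4-(methoxycarbonyl)phenyl member, 14.4 kcal/mol, is lower than that for the fluoro member, 26.9 kcal/mol.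

And the C2-C7 distance at the transition state beside the barrier?

In this pair the lower barrier in electronic energy above the reactant at its lowest located minimum at ωB97M-V/def2-TZVP//B3LYP-D3(BJ)/def2-SVP in the gas phase goes with the longer C2-C7 distance at the transition state.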